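Let us begin with what the board gives us. On one side we draw `C=C[C:7]#[N+:8][O-:5]`: C7 carries a vinyl group and is triply bonded to N8, N8 bears a positive formal charge, and O5 on N8 bears a negative one. On the other side we draw `CO[C@@H](C)[CH:1]=[O:3]`: C1 is an aldehyde carbon with one hydrogen and a double bond to O3, and the carbon next to C1 is a stereocentre carrying a methyl group and a methoxy group.

The whole step is written `C=C[C:7]#[N+:8][O-:5].CO[C@@H](C)[CH:1]=[O:3]>>C=C[C:7]1=[N:8][O:5][C@H:1]([C@H](C)OC)[O:3]1`.

As drawn, from left to right, this step is a 1,3-dipolar cycloaddition of a nitrile oxide to a carbonyl group.

Let us read off what the drawing demands. Two bonds form, C7-O3 and O5-C1, so the oxygen of the carbonyl group goes to C7 and the oxygen of the other partner goes to C1. The ring in the drawn product has five members: C7, N8, O5, C1 and O3. C7-N8 is drawn triple on the left and double on the right, and O3-C1 drops to a single bond. The formal charges on N8 and O5 are gone from the drawn product. C7 keeps its vinyl group. C1 now stands between O3 and O5, holds on to its hydrogen and to the side chain with the methoxy group, and is itself a new stereocentre as drawn.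

As we walk along the path we agree on a scale: barriers are counted from the complex of the two partners; unless something else is named they are given in electronic energy, in the gas phase, at B3LYP-D3(BJ)/def2-SVP. For the bonds, the bond orders are of Wiberg's kind, in the IAO basis.

Where does the transition state lie? The transition state comes at 45% of the stretch of the path in which the bonds change.

Let us put our eyes on the pairs C7 and O3, O5 and C1, the atoms that the new bonds join. 45% into the stretch of the path in which the bonds change, the electronic energy at B3LYP-D3(BJ)/def2-SVP in the gas phase stands at 15.4 kcal/mol above the complex of the two partners; C7-O3 is 1.99 Å long (bond order 0.29), O5-C1 is 2.08 Å long (0.32).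

How high is the climb? The calculation has a barrier of 15.4 kcal/mol in electronic energy above the complex of the two partners at B3LYP-D3(BJ)/def2-SVP in the gas phase, and beside it a barrier of 15.3 kcal/mol in electronic energy above the complex of the two partners at ωB97M-V/def2-TZVP//B3LYP-D3(BJ)/def2-SVP in the gas phase.

How far have the bond changes come at the transition state? Judged by how far the bond changes have come at the transition state, 31% on average (under 40% early, over 60% late), the transition state is early; the per cent of the stretch says where it lies on the way, which is another measure.

The path runs in one stage.

We look again at C7-O3 and O5-C1. 99% into the stretch of the path in which the bonds change, the electronic energy at B3LYP-D3(BJ)/def2-SVP in the gas phase stands at 22.8 kcal/mol below the complex of the two partners; C7-O3 is 1.40 Å long (bond order 0.99), O5-C1 is 1.54 Å long (0.87).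

At 99% of that stretch the path is not yet at its end: the energy there lies 4.6 kcal/mol above the minimum at the product end of the path. The step has a reaction energy of -27.4 kcal/mol in electronic energy between the minima at the two ends of the path at B3LYP-D3(BJ)/def2-SVP in the gas phase. B3LYP-D3(BJ)/def2-SVP puts this step's reaction energy too high: on the same geometries ωB97M-V/def2-TZVP gives -36.5 kcal/mol.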